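`C1CC1[C:8]#[N+:2][O-:6].O=C/[CH:7]=[CH:4]/Cl`

Five atoms make up the ring in which the bonds change: C8, N2 and O6 from one molecule, C7 and C4 from the other. The first molecule is cyclopropyl nitrile oxide, `[O-:6][N+:2]#[C:8]C1CC1`. Its three reacting atoms are drawn in a row, with C8 triple-bonded to N2 and N2 singly bonded to O6. N2 carries a formal plus charge and O6 a formal minus charge. C8 has one substituent, a cyclopropyl group. The second molecule, `O=C/[CH:7]=[CH:4]/Cl`, is a small aldehyde with a chlorine at the other end of its carbon-carbon double bond. C7 and C4 are the two alkene carbons. C7 carries the aldehyde group and one hydrogen, and C4 carries the chlorine and one hydrogen. The aldehyde group and the chlorine are drawn on opposite sides of the double bond.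

With the labels in place, the reaction reads `C1CC1[C:8]#[N+:2][O-:6].O=C/[CH:7]=[CH:4]/Cl>>O=C[C@@H:7]1[C:8](C2CC2)=[N:2][O:6][C@H:4]1Cl`. The new bond C8-C7 forms at one end of the ring, and the new bond O6-C4 forms at the other. C8-N2 drops to a double bond, and C7-C4 drops to a single bond. O6 is singly bonded to N2 on both sides of the arrow.

The product, `O=C[C@@H:7]1[C:8](C2CC2)=[N:2][O:6][C@H:4]1Cl`, is an isoxazoline: a five-membered ring holding one oxygen, one nitrogen and three carbons. Going round it, O6 is bonded to N2, N2 to C8, C8 to C7, C7 to C4, and C4 back to O6. The cyclopropyl group stays on C8, the carbon of the ring's double bond to N2. The aldehyde group stays on C7, between C8 and C4. The chlorine stays on C4, which now also carries O6. C7 and C4 are both drawn as stereocentres.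

For this reaction's class there is a card, counted over 40 reactions that we computed ourselves; as drawn, each is a 1,3-dipolar cycloaddition of a nitrile oxide to an alkene, and each has a path that joins its two ends; all of them pair a nitrile oxide with an (E)-1,2-disubstituted alkene, come from parent structures in which the group on the nitrile oxide's carbon and the (E) group on the beta carbon of the enal are varied, and have 9 to 11 non-hydrogen atoms in all. The level is ωB97M-V/def2-TZVP//B3LYP-D3(BJ)/def2-SVP in the gas phase, the energies are electronic, and a barrier counts from the separated molecules. Eight of ten barriers of the card lie between 8.7 kcal/mol and 16.8 kcal/mol; the median is 11.9 kcal/mol. The card's test on itself: each member is left out in turn and given the median of the others; the mean absolute error is 2.6 kcal/mol, and 45% of the estimates lie within two kcal/mol. Left out in its turn, this reaction is given 11.9 kcal/mol. The calculation gives a barrier of 9.9 kcal/mol. That lies inside the span of the card's middle eight tenths. The estimate came out 2.0 kcal/mol too high, a miss smaller than the card's mean error of 2.6 kcal/mol. At the saddle point, C8-C7 measures 2.07 Å to 2.26 Å in eight of ten of the card's reactions, 2.17 Å by the card's estimate and 2.17 Å in the calculation; O6-C4 measures 2.21 Å to 2.47 Å in eight of ten of the card's reactions, 2.35 Å by the card's estimate and 2.20 Å in the calculation. Judged by how far the bond changes have come, the transition state is early.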